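Start with what hangs on the reacting atoms in `[H]/[N:2]=[C:5]([O:4]C)/[C:3](O)=[CH:6]/N`. C5 is the imidate carbon: it carries the methoxy oxygen O4, it is double-bonded to N2, and it is joined to C3. C3 bears a hydroxy group and is double-bonded to C6. C6 carries an amino group and one hydrogen. The product is `C[O:4][CH:6](N)[C:3](O)=[C:5]=[NH:2]`. In it the methoxy group sits on C6, and C5 has become the middle carbon of a cumulated unit that runs from C3 to N2. Two bonds to oxygen are at stake: C6-O4 forms and C5-O4 breaks. In the drawing, C3-C6 drops to a single bond and C5-C3 rises to a double bond. The reacting atoms O4, C5, C3 and C6 make up a ring of four atoms at the transition state.

What would one expect from the drawings alone? The forecaster reasoned that a methoxy group sliding across a three-carbon unit cannot be a well-behaved pericyclic shift, so it expected a costly climb. The forecaster argued that the amino and hydroxy groups would feed electrons into the fragment left after the methoxy group departs, and that the imine nitrogen could help to carry the positive charge. It therefore expected the old bond to oxygen to loosen ahead of the new one. The forecaster judged the cumulated product to be poorer in stability than the conjugated starting material, so the transition state should look like the product. The forecaster thought a free ion pair would cost too much in the gas phase, so it expected a single saddle with no hidden stop on the way.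

Now along the path. On the conventions, unless something else is named, an energy here is an electronic energy at B3LYP-D3(BJ)/def2-SVP in the gas phase, and a barrier is counted from the minimum at the reactant end of the path, and charges are IAO charges and bond orders are Wiberg bond orders in the IAO basis. The thing to watch is O4 between its two carbons. In the middle of the stretch, at 50% of the stretch of the path in which the bonds change the electronic energy at B3LYP-D3(BJ)/def2-SVP in the gas phase is 67.1 kcal/mol above the minimum at the reactant end of the path, with C6-O4 at 1.98 Å (bond order 0.30), C5-O4 at 1.75 Å (0.54). Where is the top? The calculation shows that the transition state comes at 57% of the stretch of the path in which the bonds change. On its position: the blind forecast that the transition state would be late does not hold: judged by how far the bond changes have come, the transition state is central.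

How high is the top? The calculation gives a 68.4 kcal/mol barrier in electronic energy above the minimum at the reactant end of the path at B3LYP-D3(BJ)/def2-SVP in the gas phase. With the second functional on the same geometry it gives a 71.1 kcal/mol barrier in electronic energy above the minimum at the reactant end of the path at ωB97M-V/def2-TZVP//B3LYP-D3(BJ)/def2-SVP in the gas phase. On the height: the blind forecast of 40.0 kcal/mol for the barrier in electronic energy above the minimum at the reactant end of the path at B3LYP-D3(BJ)/def2-SVP in the gas phase came out 28.4 kcal/mol too low.

Beyond the top, look again at where O4 stands between C5 and C6. The calculation shows that at 76% of the stretch of the path in which the bonds change the electronic energy at B3LYP-D3(BJ)/def2-SVP in the gas phase is 61.1 kcal/mol above the minimum at the reactant end of the path, with C6-O4 at 1.70 Å (bond order 0.65), C5-O4 at 2.06 Å (0.18).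

Which of the two bonds to oxygen moves when? The calculation places two markers: C5-O4 reaches half of its change at 51% of the stretch of the path in which the bonds change, and C6-O4 reaches half of its change at 62% of that stretch. On the sequence: the blind forecast that C5-O4 would change before C6-O4 along the path has the numbers leaning in its favour: they put C5-O4 ahead, though not by enough on every measure for a firm call. On the shape of the path: the forecast that the path would run in one stage holds: along the path the bonds change in one stage.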